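If `C=CC(=C)OC` and `O=C1C=CC(=O)N1` react to close a new ring, what separates the exo path from the endo path?

Start with what the two paths share. Both begin from the same pair of molecules, and it helps to write them with labels on the reacting atoms: `CO[C:3]([CH:8]=[CH2:5])=[CH2:2]` and `O=C1NC(=O)[CH:9]=[CH:1]1`. In the diene, four carbons run in a chain: C2 is double-bonded to C3, C3 is single-bonded to C8, and C8 is double-bonded to C5. The methoxy group stands on C3. The other molecule is a five-membered ring with a nitrogen between two carbonyl groups, and its carbon-carbon double bond joins C1 to C9.

Now read across the reaction arrow. Look at the atoms that link up: C5, a methylene end of the diene, meets C1, and C2, the other methylene end, meets C9. Two new bonds appear: C5-C1 forms and C2-C9 forms. C8-C3 rises to a double bond. C3-C2 drops to a single bond, C5-C8 drops to a single bond, and C1-C9 drops to a single bond. Count round the new ring in the product: C1, C5, C8, C3, C2, C9, six atoms, fused to the five-membered ring along C1-C9. The methoxy group stays on C3.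

Every one of these bond changes is common to both paths, and in each the reacting atoms form a ring of six atoms at the transition state. Where, then, is the fork? It lies in how the two molecules face each other at the transition state, exo or endo, which gives each path its name. The exo path ends in `CO[C:3]1=[CH:8][CH2:5][C@@H:1]2C(=O)NC(=O)[C@@H:9]2[CH2:2]1`, and the endo path ends in `CO[C:3]1=[CH:8][CH2:5][C@H:1]2C(=O)NC(=O)[C@H:9]2[CH2:2]1`. The two drawings differ at C1 and C9 alone, in the handedness marked there. They are mirror images, and each path gives both.

That leaves three questions open. How long are the two forming bonds at each transition state? How high is each barrier? And what can we compare between the two transition states?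

Take the exo path. In its optimised structure, C2-C9 at the exo transition state, 2.20 Å, is shorter than C5-C1, 2.32 Å. Now the endo path, with the same two bonds to look at. Here, C2-C9 at the endo transition state, 2.18 Å, is shorter than C5-C1, 2.32 Å.

Next comes the height of each path. Energies are given in electronic energy at ωB97M-V/def2-TZVP//B3LYP-D3(BJ)/def2-SVP in the gas phase, unless something else is named, and a barrier is counted from the separated molecules. Setting the two paths side by side, going from the endo path to the exo path raises the barrier in electronic energy above the separated molecules at ωB97M-V/def2-TZVP//B3LYP-D3(BJ)/def2-SVP in the gas phase by 3.8 kcal/mol, from 12.4 kcal/mol to 16.2 kcal/mol. In the calculation, the endo path is favoured over the exo path, of the paths computed.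

What sets the two transition states apart? Begin with their geometry and bonding. Bond orders are Wiberg bond orders in the IAO basis, at B3LYP-D3(BJ)/def2-SVP. With that meaning fixed, compare the two structures: the two paths are about the same in the C5-C1 distance, the C2-C9 distance, the mean share of their change in bond order that the two forming bonds have made and the synchronicity, all at the transition state. And where does each saddle point stand on its way from the reactants to the product? In the calculation, the transition state is early in both paths.

Do the products separate the paths? The reaction energy in electronic energy between the separate, relaxed molecules of the two sides at ωB97M-V/def2-TZVP//B3LYP-D3(BJ)/def2-SVP in the gas phase on the endo path, -49.0 kcal/mol, and that on the exo path, -49.0 kcal/mol, are about the same. Last, look at the pair of barriers from the geometry optimisation as well: the barrier in electronic energy above the separated molecules at B3LYP-D3(BJ)/def2-SVP in the gas phase on the endo path, 4.7 kcal/mol, is lower than that on the exo path, 9.3 kcal/mol.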